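Question: for the rearrangement `C[Si](C)(C)O[C:6](=[CH2:2])[O:1][CH2:5]/[CH:8]=[CH:4]/F>>C[Si](C)(C)O[C:6]([CH2:2][C@@H:4](F)[CH:8]=[CH2:5])=[O:1]`, what number is meant by "the barrier", and how does it depend on the kind of energy and on the starting point of the count?

Begin with the groups on the reacting atoms. C6 carries a trimethylsilyloxy group and the ether oxygen O1, and it is doubly bonded to the methylene carbon C2. O1 is linked through the methylene carbon C5 to C8, and C8 is doubly bonded to C4, which bears the fluorine. The six atoms can close a ring, and the transition state has them in a chair. The C2-C4 bond forms and the O1-C5 bond breaks. In the drawn structures C6-O1 rises to a double bond, C5-C8 rises to a double bond, C2-C6 drops to a single bond and C8-C4 drops to a single bond. The product `C=C[C@H](F)CC(=O)O[Si](C)(C)C` is a silyl ester with the fluorine on a saturated carbon.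

The forecaster reasoned that the silyloxy group on C6 would push electron density toward C2 and so ease the bond formation. It reasoned that the fluorine on C4 would make that carbon a better target for C2, and that this should ease the climb a little further. For the reaction energy, the forecaster argued that exchanging a carbon-carbon double bond and an ether link for a carbonyl group and a carbon-carbon single bond should pay well. The forecaster thought that moving the fluorine from a vinylic to a saturated carbon would add a mild gain.

Now an energy is needed, and with it a convention: the level is ωB97M-V/def2-TZVP//B3LYP-D3(BJ)/def2-SVP in the gas phase and the energies are given in electronic energy, unless something else is named; a barrier is counted from the reactant at its lowest located minimum. For the saddle point the calculation finds a 24.2 kcal/mol barrier in electronic energy above the reactant at its lowest located minimum at ωB97M-V/def2-TZVP//B3LYP-D3(BJ)/def2-SVP in the gas phase. The blind forecast of 23.0 kcal/mol for the barrier in electronic energy above the reactant at its lowest located minimum at ωB97M-V/def2-TZVP//B3LYP-D3(BJ)/def2-SVP in the gas phase lies 1.2 kcal/mol under the calculated value and counts as a hit.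

Next comes the kind of energy. With the vibrational ground state included, the same saddle point stands as a 23.1 kcal/mol barrier in electronic energy with zero-point energy above the reactant at its lowest located minimum at ωB97M-V/def2-TZVP//B3LYP-D3(BJ)/def2-SVP in the gas phase. As for the thermal terms, going from electronic energy to enthalpy at B3LYP-D3(BJ)/def2-SVP in the gas phase lowers the barrier, counted from the reactant at its lowest located minimum, by 1.6 kcal/mol. The free energy of activation is the difference in free energy between the transition state and the reactant, which is the quantity that enters a rate expression. Computed with harmonic frequencies, it is a 24.3 kcal/mol barrier in free energy (harmonic, 1 atm) above the reactant at its lowest located minimum at ωB97M-V/def2-TZVP//B3LYP-D3(BJ)/def2-SVP in the gas phase. Treating the soft vibrations differently leaves a 23.9 kcal/mol barrier in free energy (low modes after Grimme, 1 atm) above the reactant at its lowest located minimum at ωB97M-V/def2-TZVP//B3LYP-D3(BJ)/def2-SVP in the gas phase. At the other standard state the harmonic value is a 24.3 kcal/mol barrier in free energy (harmonic, 1 M) above the reactant at its lowest located minimum at ωB97M-V/def2-TZVP//B3LYP-D3(BJ)/def2-SVP in the gas phase.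

Then the starting point of the count. Followed back from the saddle point, the path ends in a minimum of its own, and from there one has a 22.2 kcal/mol barrier in electronic energy above the minimum at the reactant end of the path at ωB97M-V/def2-TZVP//B3LYP-D3(BJ)/def2-SVP in the gas phase.

There remains the energy of the whole step: the blind forecast of -22.0 kcal/mol for the reaction energy in electronic energy between the separate, relaxed molecules of the two sides at ωB97M-V/def2-TZVP//B3LYP-D3(BJ)/def2-SVP in the gas phase lies 13.9 kcal/mol over the calculated value.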